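`O=C1CC/[N+:2](=[CH:4]/c2ccc(Br)cc2)[N-:9]1.[CH2:6]=[O:5]`

We have two bonds to make on the board, C4-C6 and N9-O5, and the step reads `O=C1CC/[N+:2](=[CH:4]/c2ccc(Br)cc2)[N-:9]1.[CH2:6]=[O:5]>>O=C1CC[N:2]2[C@H:4](c3ccc(Br)cc3)[CH2:6][O:5][N:9]12`. As drawn, from left to right, this step is a 1,3-dipolar cycloaddition of an azomethine imine to a carbonyl group. This way round is one of two ways in which these two partners could add; calculation alone does not settle which way such partners take in an experiment.

As drawn, nothing comes apart: C4-N2 drops to a single bond, and C6-O5 drops to a single bond. Let us read the left side with care. N2 carries the formal plus charge, N9 carries the formal minus charge and is also bonded to the carbonyl carbon of the ring, and C4 holds the bromophenyl group. In the other partner, C6 is a methylene end and O5 is its oxygen. On the right, the formal charges are gone, and the product holds two five-membered rings that share a nitrogen-nitrogen bond.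

What do we want to know? How high is the saddle point between these two ends? From which starting point do we count it? How much does that number depend on the method, and how much on the medium? And where does the step end?

We fix the terms first: the setting, unless another is named: electronic energy, ωB97M-V/def2-TZVP//B3LYP-D3(BJ)/def2-SVP, the gas phase, with a barrier measured from the separated molecules. For this saddle point, the calculation finds a 20.5 kcal/mol barrier above the separated molecules, in electronic energy at ωB97M-V/def2-TZVP//B3LYP-D3(BJ)/def2-SVP in the gas phase.

Two partners offer two zeros, and the second one is the complex they form. The same saddle point then carries a 28.8 kcal/mol barrier above the complex of the two partners, in electronic energy at ωB97M-V/def2-TZVP//B3LYP-D3(BJ)/def2-SVP in the gas phase. How far apart do the two zeros lie? Counted from the complex of the two partners the barrier in electronic energy at B3LYP-D3(BJ)/def2-SVP in the gas phase is 9.7 kcal/mol higher than counted from the separated molecules. Keep basis-set superposition in mind: with a double-zeta basis, partners that sit close use each other's basis functions, so the complex and the saddle point both come out a few kcal/mol too low relative to the separated molecules.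

Now let us keep the structures as they are and change only the method. Level after level on the same structures (the saddle point and the minima on both sides, from B3LYP-D3(BJ)/def2-SVP), the barrier in electronic energy above the separated molecules in the gas phase reads 19.8 kcal/mol at B3LYP-D3(BJ)/def2-SVP, 18.2 kcal/mol at B3LYP-D3(BJ)/6-31G(d), 23.0 kcal/mol at ωB97X-D/def2-TZVP and 20.5 kcal/mol at ωB97M-V/def2-TZVP. Staying with the same functional, going from B3LYP-D3(BJ)/def2-SVP to B3LYP-D3(BJ)/6-31G(d)//B3LYP-D3(BJ)/def2-SVP, in electronic energy in the gas phase, lowers the barrier, counted from the separated molecules, by 1.6 kcal/mol. Turning to a different functional, going from B3LYP-D3(BJ)/def2-SVP to ωB97X-D/def2-TZVP//B3LYP-D3(BJ)/def2-SVP, in electronic energy in the gas phase, raises the barrier, counted from the separated molecules, by 3.2 kcal/mol.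

Last comes the surrounding medium, with two continuum models for each of two solvents. With the first solvent, the barrier, counted from the separated molecules, rises by 2.3 kcal/mol on the way from the gas phase into a conductor-like polarizable continuum model of acetonitrile, at B3LYP-D3(BJ)/def2-SVP, in electronic energy. With the second model of that solvent, the barrier, counted from the separated molecules, moves by 0.9 kcal/mol on the way from the gas phase into the SMD (solvation model based on density) continuum model of acetonitrile, at B3LYP-D3(BJ)/def2-SVP, in electronic energy: the two values count as about the same. In the other solvent, the barrier, counted from the separated molecules, rises by 1.3 kcal/mol on the way from the gas phase into a conductor-like polarizable continuum model of toluene, at B3LYP-D3(BJ)/def2-SVP, in electronic energy. Its second model completes the set: the barrier, counted from the separated molecules, moves by 0.5 kcal/mol on the way from the gas phase into the SMD (solvation model based on density) continuum model of toluene, at B3LYP-D3(BJ)/def2-SVP, in electronic energy: the two values count as about the same.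

Where does the step lead? We write down a reaction energy of 18.0 kcal/mol between the minima at the two ends of the path, in electronic energy at ωB97M-V/def2-TZVP//B3LYP-D3(BJ)/def2-SVP in the gas phase. We add a reaction energy of 27.3 kcal/mol between the minima at the two ends of the path, in electronic energy at B3LYP-D3(BJ)/def2-SVP in the gas phase.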